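`C[C:1]([CH:9]=[CH2:7])=[CH2:6].CO/[CH:3]=[CH:8]/C#N`

The ring in which the bonds change has six atoms: C3, C7, C9, C1, C6, C8, in that order around. Four of them come from the diene `C[C:1]([CH:9]=[CH2:7])=[CH2:6]` and two from the alkene `CO/[CH:3]=[CH:8]/C#N`. In the diene the carbon chain runs C6, C1, C9, C7. C6 and C7 are the two methylene ends, C9 carries one hydrogen, and C1 carries a methyl group, the diene's one substituent. Note for later: the methyl group is on an inner carbon of the chain, right next to the end C6. The alkene is the pair C3 and C8, with one hydrogen on each. C3 bears a methoxy group through its oxygen, C8 bears a cyano group through the cyano carbon, and the two groups lie on opposite sides of the double bond.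

Now the bonds. Two bonds form: C7-C3 joins one methylene end to the methoxy-bearing carbon, and C6-C8 joins the other methylene end to the cyano-bearing carbon. C3-C8 drops to a single bond, and so do C7-C9 and C1-C6, while C9-C1 rises to a double bond. The transition state is exo.

The product `CO[C@H:3]1[CH2:7][CH:9]=[C:1](C)[CH2:6][C@@H:8]1C#N` is a cyclohexene: a six-membered carbon ring with one double bond. Where everything ends up: the methyl group stays on C1, a ring alkene carbon whose partner is C9 with its one hydrogen. C6 and C7 are ring methylenes now. C3 still has the methoxy group and C8 the cyano group; these two carbons are ring neighbours, each drawn with a defined configuration. Counting around the ring, C8 is two bonds from C1 by way of C6, and C3 is three bonds from C1 in either direction.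

For this reaction's class there is a card, counted over 50 reactions that we computed ourselves; as drawn, each is a Diels-Alder reaction, and each has a path that joins its two ends; all of them are computed here along the path that puts the dienophile's carbonyl, cyano or nitro group exo (away from the diene's inner carbons) and places the carbon that bears it 1,3 to the diene's substituted carbon on the new ring, and pair a 2-substituted open-chain diene with an (E)-1,2-disubstituted alkene. At ωB97M-V/def2-TZVP//B3LYP-D3(BJ)/def2-SVP in the gas phase, all energies are electronic; a barrier counts from the separated molecules. From 16.4 kcal/mol to 24.2 kcal/mol run the middle eight tenths of the card's barriers; the median of all is 19.4 kcal/mol. The card's test on itself: each member is left out in turn and given the median of the others; the mean absolute error is 2.6 kcal/mol, and 54% of the estimates lie within two kcal/mol. The card's estimate for this reaction, made without it, comes to 19.3 kcal/mol. Calculated, the barrier is 27.2 kcal/mol. That lies over the upper end of the span of the card's middle eight tenths. The estimate is 7.9 kcal/mol too low; this miss is larger than the card's mean error, 2.6 kcal/mol. At the saddle point, for C7-C3 eight of ten of the card's reactions have 2.07 Å to 2.18 Å, the card estimates 2.13 Å, and the calculation gives 2.10 Å; for C6-C8 eight of ten of the card's reactions have 2.26 Å to 2.47 Å, the card estimates 2.38 Å, and the calculation gives 2.31 Å. Judged by how far the bond changes have come, the transition state is early.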